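`[Pd+:5]<-1<-2(<-[CH2:2]=[CH2:1]2)(<-[P:4](C)(c2c(cccc2)[P:6]1(C)C)C)[c:3]1ccc2c(NC(=O)/C2=C2/C(=O)NC(S2)=S)c1C`

The organic partner is an oxindole bonded to Pd5 through C3 of its benzene ring; the ring carbon next to C3 carries a methyl group, and the lactam ring is joined by a carbon-carbon double bond to a rhodanine ring. The lactam, the rhodanine ring and the methyl group carry no labels. The step reads: `[Pd+:5]<-1<-2(<-[CH2:2]=[CH2:1]2)(<-[P:4](C)(c2c(cccc2)[P:6]1(C)C)C)[c:3]1ccc2c(NC(=O)/C2=C2/C(=O)NC(S2)=S)c1C>>[Pd+:5]<-1<-2<-3([CH2:1][CH2:2][c:3]42[cH]1cc1c(NC(/C1=C1\SC(=S)NC1=O)=O)c4C)<-[P:6](C)(c1c([P:4]3(C)C)cccc1)C`

As drawn, the step is an insertion of an alkene into a bond between cationic palladium and an aryl carbon. Beside the aryl group and the ethene unit C1-C2, at the start Pd5 holds bis(dimethylphosphino)benzene. That ligand has a pair of methyl groups on each phosphorus, and P4 and P6 sit on neighbouring carbons of its benzene ring, forming a chelate ring with the metal. In the drawing C3-C2 forms while Pd5-C2 breaks and Pd5-C3 loosens. At the end of the drawing, a bridge of methylene carbons, C1-C2, runs from Pd5 to the aryl ring. A neural network potential named OrbMol v2 produced structures and energies.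

The drawing leaves the path itself open. How far apart do C3 and C2 stand before they join? How much does Pd5-C3 stretch at the saddle point, and does Pd5-C2 let go early or late? Does C1-C2 stretch on the way? Do the phosphorus atoms respond as the partners on the metal change? Which ligand stands across the metal from which? Does the alkene need turning before it can insert? Does the aryl ring leave the metal once the new bond exists? How tall is the barrier, and how far downhill does the step run?

The carbon pair that joins comes first. C3-C2 moves from 2.69 Å through 2.05 Å in the transition state to 1.52 Å. The bonds to the metal at these carbons come next. In the first minimum Pd5-C3 is 2.07 Å, at the transition state 2.14 Å. At the transition state Pd5-C2 measures 2.30 Å; it is 2.33 Å in the first minimum and 2.79 Å in the second minimum. Attention then turns to the ethene unit. At the transition state C1-C2 measures 1.42 Å; it is 1.36 Å in the first minimum and 1.52 Å in the second minimum. Pd5-C1 is 2.11 Å in the transition state and 2.08 Å in the second minimum. The phosphorus atoms complete the picture of the coordination sphere. At the transition state Pd5-P4 stands at 2.27 Å; it is 2.34 Å in the first minimum and 2.22 Å in the second minimum. Pd5-P6 is 2.26 Å in the first minimum, 2.30 Å at the saddle point and 2.36 Å in the second minimum. At the start C3 stands across Pd5 from P4, at the end C1 from P6; rearranged forms were not computed. At the start the alkene already lies in the plane of the other ligands, and the cost of turning it from an upright form is not counted. The ring that moved stays on Pd5 at the end, side-on through C3 and its neighbour.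

OrbMol v2 was fitted to ωB97M-V/def2-TZVPD; a small network trained at that level on like steps corrected the electronic energies. The system carries one positive charge, and the counterion was left out. Energies are gas-phase electronic energy, counted from the starting minimum. The insertion has an 8.7 kcal/mol barrier. The barrier belongs to a single starting conformer. The end lies 18.5 kcal/mol below the start, which leaves 27.2 kcal/mol for the reverse step. The remaining steps of the cycle were not calculated.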